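`N#CC[N:8]=[N+:9]=[N-:1].C/[CH:2]=[CH:5]/CO>>C[C@@H:2]1[N:1]=[N:9][N:8](CC#N)[C@H:5]1CO`

`N#CC[N:8]=[N+:9]=[N-:1].C/[CH:5]=[CH:2]/C>>C[C@H:5]1[N:8](CC#N)[N:9]=[N:1][C@@H:2]1C`

The two reactions shown share their class: either one, taken from left to right as drawn, is a 1,3-dipolar cycloaddition of an azide to an alkene.

Both reactions begin from one and the same azide, in which N8 carries the cyanomethyl group and is joined through N9 to the terminal N1, and in both the alkene carbon C2 carries a methyl group. The left-hand side of the hydroxymethyl member pairs this azide with an alkene whose other carbon, C5, bears a hydroxymethyl group; the left-hand side of the methyl member pairs it with an alkene that has a methyl group at C5. Each right-hand side is a single molecule with a ring of five atoms: N8, N9, N1, C2 and C5. Two bonds are new there, N8-C5 and N1-C2. C5-C2 drops to a single bond, and N8-N9 drops to a single bond. The formal charges of the azide, positive on N9 and negative on N1, are absent from the right-hand side. The changed group is the one on C5: hydroxymethyl in the hydroxymethyl member, methyl in the methyl member. On the left-hand side it stands on an alkene carbon, on the right-hand side on a ring carbon bonded to N8, and on both sides C5 is an atom whose bonds change. The hydroxyl oxygen of the hydroxymethyl member stands one carbon away from C5.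

Reaction energies are ranked with their signs, the more negative being the lower, and not ranked at 1.0 kcal/mol or less apart; structures are not part of the comparison: reactants and products are those optimised at B3LYP-D3(BJ)/def2-SVP for both levels; right-hand side less left-hand side, taken between the separate, relaxed molecules of the two sides: that is either member's reaction energy; neither the kind of energy nor the medium changes: each number is an electronic reaction energy in the gas phase. Taken at B3LYP-D3(BJ)/def2-SVP, the reaction energy is -34.5 kcal/mol in the hydroxymethyl member's case and -32.5 kcal/mol in the methyl member's; the hydroxymethyl member's reaction energy is the lower of the two, by 2.0 kcal/mol. The reaction energies at B3LYP-D3(BJ)/def2-TZVP are -27.5 kcal/mol (the hydroxymethyl member) and -26.3 kcal/mol (the methyl member); the difference comes to 1.2 kcal/mol, and the lower value belongs to the hydroxymethyl member. Run the methyl member's reaction forwards and the hydroxymethyl member's backwards, on paper: the energy of that exchange is the methyl member's reaction energy less the hydroxymethyl member's. On going from B3LYP-D3(BJ)/def2-SVP to B3LYP-D3(BJ)/def2-TZVP the reaction energy of the hydroxymethyl member shifts by +7.0 kcal/mol, the one of the methyl member by +6.2 kcal/mol; with its sign, the difference is +2.0 kcal/mol before and +1.2 kcal/mol after the change, 0.8 kcal/mol apart. Within the class (490 counted pairs from 505 reactions), this change of level shifts a reaction energy by 6.8 kcal/mol and the difference within a pair by 0.4 kcal/mol, median sizes; in eight pairs out of ten the difference changes by at most 0.9 kcal/mol; of 350 pairs with a lower member at B3LYP-D3(BJ)/def2-SVP, that member is still the lower at B3LYP-D3(BJ)/def2-TZVP in 299, the other one in 1, and the call is too close in 50; this pair was itself counted. Looking ahead to the next pair of this class, the difference at B3LYP-D3(BJ)/def2-TZVP can be put equal to the one at B3LYP-D3(BJ)/def2-SVP, a rule that is off by 0.9 kcal/mol or less eight times out of ten; in 299 of the 350 ranked pairs the lower member stays the same; single reaction energies are shifted at least twice as much, 6.8 kcal/mol against 0.4 kcal/mol in the median; whether either level is right in itself, these counts do not say. For this pair the rule is off by 0.8 kcal/mol, a miss within the 0.9 kcal/mol that covers eight pairs in ten; the hydroxymethyl member stays the lower member, at B3LYP-D3(BJ)/def2-SVP and at B3LYP-D3(BJ)/def2-TZVP.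

How often such an estimate holds was counted on some computed cases of the class; for further cases it may hold less often.

The reaction energies are better taken from ωB97M-V/def2-TZVP, which on the same geometries gives -37.3 kcal/mol for the hydroxymethyl member and -35.9 kcal/mol for the methyl member.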